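`CC[C@@:6]1(c2cc(F)cc(F)c2)[CH2:9][C:2](=O)[O:4]1>>CC[C:6](c1cc(F)cc(F)c1)=[O:4].O=[C:2]=[CH2:9]`

`CC[C@@:6]1(c2ccc(Cl)cc2)[CH2:9][C:2](=O)[O:4]1>>CC[C:6](c1ccc(Cl)cc1)=[O:4].O=[C:2]=[CH2:9]`

Each of the two reactions drawn here, read from left to right, is a [2+2] cycloreversion of a beta-lactone to a ketene and a carbonyl compound.

The single change between the two structures is the aryl group on C6: the 3,5-difluorophenyl member has a phenyl ring with fluorine at both positions meta to C6, and the 4-chlorophenyl member has a phenyl ring with chlorine at the position para to C6. Each reactant is a beta-lactone, a four-membered ring of three carbons and one oxygen. Going round that ring, the atoms run C6, C9, C2, O4 and back to C6. C2 is the carbonyl carbon, C9 is a methylene group, and O4 is the ring oxygen. C6 is a stereocentre that holds an ethyl group and the aryl group.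

In both members, C9-C6 and O4-C2 break, and the ring comes apart into two molecules. C9-C2 rises to a double bond, and C6-O4 rises to a double bond. The aryl group stands directly on C6, an atom at one end of the breaking bond C9-C6. The halogen atoms stand further off, on the phenyl ring.

C6 and O4 end up in an ethyl aryl ketone, which keeps the aryl group of its member, and the stereocentre is lost. C9 and C2, with the carbonyl oxygen, end up in ketene, the same molecule from both members.

Every barrier below is computed at B3LYP-D3(BJ)/def2-SVP in the gas phase; for either member a barrier is the height above the reactant at its lowest located minimum; the geometries come from B3LYP-D3(BJ)/def2-SVP for both kinds of energy, the harmonic frequencies from the same level; a gap is called only where it is larger than 1.0 kcal/mol; 298.15 K and 1 atm, ideal gas, are the conditions of the free energies.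

In electronic energy, the 3,5-difluorophenyl member has a barrier of 49.1 kcal/mol and the 4-chlorophenyl member one of 47.8 kcal/mol; between the two lies a gap of 1.3 kcal/mol, the 4-chlorophenyl member being the lower.

For the 3,5-difluorophenyl member the barrier in free energy is 46.0 kcal/mol, for the 4-chlorophenyl member it is 44.8 kcal/mol: the two lie 1.2 kcal/mol apart, and the 4-chlorophenyl member has the lower barrier.

The 3,5-difluorophenyl member's barrier moves by -3.1 kcal/mol from electronic energy to free energy, the 4-chlorophenyl member's by -3.0 kcal/mol: the gap (the 4-chlorophenyl member's barrier less the 3,5-difluorophenyl member's) goes from -1.3 kcal/mol to -1.2 kcal/mol and so moves by 0.1 kcal/mol.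

Taking the counted pairs of the class together, 170 pairs of 138 reactions, 3.4 kcal/mol is the median size of a barrier's move and 0.5 kcal/mol that of a gap's; eight of ten gaps move by 0.8 kcal/mol or less; counted over the 129 pairs whose gap is called in electronic energy: the same order in free energy in 115, the other order in none, too close to call in 14; this pair is among those counted.

If a further pair of this class is in question, the gap in free energy is estimated as the gap in electronic energy, plus or minus 0.8 kcal/mol in eight cases of ten; a barrier by itself moves by 3.4 kcal/mol in the median, at least twice as far as a gap (0.5 kcal/mol); none of these numbers says how accurate the harmonic treatment is.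

The gap of this pair moves by 0.1 kcal/mol, which lies within the 0.8 kcal/mol of eight in ten; and the order stands: the lower barrier is the 4-chlorophenyl member's in electronic energy and in free energy.

How often such an estimate holds was counted on some computed cases of the class; for further cases it may hold less often.

Outside that comparison, on the same geometries, the more reliable ωB97M-V/def2-TZVP gives electronic barriers of 55.7 kcal/mol for the 3,5-difluorophenyl member and 54.8 kcal/mol for the 4-chlorophenyl member.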